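In `CC(N)(C[CH2:6]C)[CH:2]=[O:4]>>CC1(N)C[CH:6](C)[CH:2]1[OH:4]`, the bonds to be made are C6-C2 and O4-H6, and the bond to be broken is C6-H6. Its class: steps of two public data sets, computed anew, in which bonds between the same elements form, break and change their order in the same pattern. The reactant is an open-chain aldehyde with six carbon atoms, and it is the only species on the left: the step is an isomerisation of one neutral molecule, with no formal charge on either side. C2 is the aldehyde carbon. It carries one hydrogen and a double bond to O4, and its remaining neighbour is a quaternary carbon. That quaternary carbon bears a methyl group, an amino group and a propyl chain. C6 is the middle methylene of the propyl chain: its neighbours are a methyl group, the chain methylene attached to the quaternary carbon, H6 and one further hydrogen. O4 carries no hydrogen in the reactant and has C2 as its sole neighbour. Along the chain, two carbon atoms separate C6 from C2: the methylene and the quaternary carbon. The amino nitrogen is bonded to neither C2 nor C6. H6 passes from C6 to O4, and C2-O4 drops to a single bond. At the saddle point the reacting atoms C6, C2, O4 and H6 form a ring of four atoms. The product is a cyclobutanol: the new C6-C2 bond closes a carbocycle of four atoms, completed by the quaternary carbon and the methylene. In it, C2 bears a hydroxyl group and one hydrogen, and C6 bears its methyl group and one hydrogen. Gas phase, electronic energies, barriers from the minimum at the reactant end of the path; the geometries come from B3LYP-D3(BJ)/def2-SVP. This step's barrier reads 83.3 kcal/mol at M06-2X/def2-TZVP and 82.9 kcal/mol at ωB97M-V/def2-TZVP, a move by -0.4 kcal/mol. Its class, 95 steps computed alike, has a median of -0.4 kcal/mol for that change, with eight of ten from -1.8 kcal/mol to +0.6 kcal/mol: this step lies inside that span. A small median move, -0.4 kcal/mol: what counts on a next step of this class computed alike is the allowance, 1.4 kcal/mol around the barrier at M06-2X/def2-TZVP with the median added: it held in eight of ten or more of these steps. On this step itself 83.3 kcal/mol with the median added gives 82.9 kcal/mol, 0.0 kcal/mol from the 82.9 kcal/mol at ωB97M-V/def2-TZVP: within that allowance; with nothing added the two barriers lie 0.4 kcal/mol apart; this step is one of the 95 steps counted.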